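We begin with the ring in which the bonds change, and for that we put the whole step on the board: `C/[C:3](O)=[C:2](O)\[C:4](N)=[C:5](/C)O>>C[C:3]1(O)[C:2](O)=[C:4](N)[C:5]1(C)O`. At the saddle point the reacting atoms C3, C2, C4 and C5 form a ring of four atoms. On the reactant side we read an open chain of these four carbons, with one double bond between C2 and C3 and another between C4 and C5. C3 and C5 each carry a methyl group and a hydroxy group, C2 carries a hydroxy group, and C4 carries an amino group. On the product side the four carbons are closed into a ring of four.

Let us read the changes off the drawings. C3-C5 forms as a new bond. C2-C3 drops to a single bond, C4-C5 drops to a single bond, and C2-C4 rises to a double bond.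

The saddle point and the minima on both sides were optimised at B3LYP-D3(BJ)/def2-SVP in gas phase, and every other level here is a single point on those same geometries. That leaves us with plain questions. How high is the barrier at the geometry's own level? What do the single points give for this one saddle point? And how far does each of them stand from the geometry's own level?

Energies are given in electronic energy at B3LYP-D3(BJ)/def2-SVP in the gas phase, unless something else is named, and a barrier is counted from the minimum at the reactant end of the path. For our step the calculation gives a barrier in electronic energy above the minimum at the reactant end of the path at B3LYP-D3(BJ)/def2-SVP in the gas phase that comes to 35.6 kcal/mol. We take the single points one functional after another, and the next entry on the board is a barrier in electronic energy above the minimum at the reactant end of the path at M06-2X/def2-TZVP//B3LYP-D3(BJ)/def2-SVP in the gas phase that comes to 37.8 kcal/mol. Beside it we write a barrier in electronic energy above the minimum at the reactant end of the path at ωB97M-V/def2-TZVP//B3LYP-D3(BJ)/def2-SVP in the gas phase that comes to 36.1 kcal/mol.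

Now the two ends of the path, open chain on one side and closed ring on the other. For the step as drawn, we start with a reaction energy of 13.8 kcal/mol in electronic energy between the minima at the two ends of the path at B3LYP-D3(BJ)/def2-SVP in the gas phase. Next on the board comes a reaction energy of 10.7 kcal/mol in electronic energy between the minima at the two ends of the path at M06-2X/def2-TZVP//B3LYP-D3(BJ)/def2-SVP in the gas phase. The last entry in this column is a reaction energy of 8.6 kcal/mol in electronic energy between the minima at the two ends of the path at ωB97M-V/def2-TZVP//B3LYP-D3(BJ)/def2-SVP in the gas phase.

Back to the saddle point, and we set each single point against the geometry's own level, in the same order as before. For our step, going from B3LYP-D3(BJ)/def2-SVP to M06-2X/def2-TZVP//B3LYP-D3(BJ)/def2-SVP, in electronic energy in the gas phase, raises the barrier, counted from the minimum at the reactant end of the path, by 2.3 kcal/mol. On the same geometries, going from B3LYP-D3(BJ)/def2-SVP to ωB97M-V/def2-TZVP//B3LYP-D3(BJ)/def2-SVP, in electronic energy in the gas phase, moves the barrier, counted from the minimum at the reactant end of the path, by 0.5 kcal/mol, which counts as about the same.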